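The forecaster saw the two drawn structures, the list of bonds that change, and the method to be used; it saw no energy, no length and no bond order. The reactant `[NH2:6][C:4](=[O:3])[CH2:2][CH:9]=[O:1]` is an open chain in which a methylene carbon, C2, joins an aldehyde carbon, C9, to an amide carbon, C4. With labels the step reads `[O:1]=[CH:9][CH2:2][C:4](=[O:3])[NH2:6]>>[O:1]1[C@@H:9]([O+:3]=[C-:4][NH2:6])[CH2:2]1`. Three bonds are remade. C2-O1 forms and closes a three-membered ring of O1, C9 and C2. O3-C9 forms and hangs the former amide oxygen on that ring. C4-C2 breaks, and C4 is left with two neighbours only, O3 and N6. The product `[NH2:6][C-:4]=[O+:3][C@H:9]1[CH2:2][O:1]1` is drawn with a positive formal charge on O3 and a negative one on C4. The reacting atoms lie on a ring of five atoms at the transition state.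

The forecaster reasoned that the carbon-carbon bond to be cut is a strong one. It reasoned that both new bonds lead into costly arrangements, a small ring and a divalent carbon. The forecaster thought that the lone pair on nitrogen would help the divalent carbon, but it judged that this help would not pay for what is spent. The product was therefore expected to lie high above the reactant, and the transition state should then look like the product. The forecaster pictured the ring-closing bond as already drawn in toward its final length. It pictured the breaking bond as stretched past its normal length, but it expected that bond to be still partly there. The barrier was expected to be very high.

The geometry comes next. In the reactant the calculation gives a C4-C2 distance of 1.53 Å at the reactant end of the path, and in the product it gives a C2-O1 distance of 1.44 Å at the product end of the path and an O3-C9 distance of 1.40 Å. Between these ends the saddle point shows lengths of 1.97 Å for C2-O1 and 1.56 Å for O3-C9 and 2.30 Å for C4-C2 at the transition state. How much bonding remains at these distances is a question for the bond orders; the charges are IAO charges and the bond orders are of Wiberg's kind, in the IAO basis, at B3LYP-D3(BJ)/def2-SVP. On that scale the calculation gives a C2-O1 bond order of 0.50 at the transition state, an O3-C9 bond order of 0.68 and a C4-C2 bond order of 0.33. As an average, the three forming and breaking bonds have made 63% of their change in bond order on average. Along the whole course, along the path the bonds change in one stage. The carbon that is released changes in charge as well: the calculation gives 0.44 e on C4 at the reactant end of the path and 0.07 e on C4 at the transition state.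

Now the energies: what follows is electronic energy at M06-2X/def2-TZVP on geometries from B3LYP-D3(BJ)/def2-SVP in the gas phase wherever nothing else is named, with each barrier counted from the minimum at the reactant end of the path. For the step as a whole the calculation gives a reaction energy of 65.1 kcal/mol in electronic energy between the minima at the two ends of the path at M06-2X/def2-TZVP//B3LYP-D3(BJ)/def2-SVP in the gas phase. The climb to the saddle point comes out as a 107.5 kcal/mol barrier in electronic energy above the minimum at the reactant end of the path at M06-2X/def2-TZVP//B3LYP-D3(BJ)/def2-SVP in the gas phase.

The guesses can now be taken one by one. On the place of the saddle point, the blind forecast that the transition state would be late holds: the transition state is late. On the ring-closing bond, the blind forecast of 1.85 Å for C2-O1 at the transition state came out 0.12 Å too short, which counts as a hit. On the carbon-carbon bond, the forecast of 2.05 Å for C4-C2 came out 0.25 Å too short. On the energy, the blind forecast of 76.0 kcal/mol for the barrier in electronic energy above the minimum at the reactant end of the path at M06-2X/def2-TZVP//B3LYP-D3(BJ)/def2-SVP in the gas phase came out 31.5 kcal/mol too low.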